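The formyl member is `C[N+:8](=[CH2:7])[N-:2]C(=O)C(F)(F)F.O=C[CH:4]=[CH2:6]>>C[N:8]1[CH2:7][C@H:4](C=O)[CH2:6][N:2]1C(=O)C(F)(F)F`, and the methyl member is `C[N+:8](=[CH2:7])[N-:2]C(=O)C(F)(F)F.C[CH:4]=[CH2:6]>>C[N:8]1[CH2:7][C@@H:4](C)[CH2:6][N:2]1C(=O)C(F)(F)F`. Taken from left to right as drawn, each of the two reactions is a 1,3-dipolar cycloaddition of an azomethine imine to an alkene.

Both members have the same azomethine imine on the left-hand side: N8 carries a methyl group and the formal positive charge, and it is double-bonded to the methylene carbon C7; N2, joined to N8, carries the formal negative charge and a trifluoroacetyl group. Beside it stands an alkene with the double bond C4-C6, of which C6 is the methylene end. The right-hand side of each reaction is one molecule without formal charges, with a ring of five atoms: N8, C7, C4, C6 and N2. Two bonds form, C7-C4 and N2-C6. C7-N8 drops to a single bond, and C4-C6 drops to a single bond. The one group that is changed stands on C4: a formyl group in the formyl member, a methyl group in the methyl member. C4 is itself an atom whose bonds change. On the left-hand side the group sits directly on the alkene carbon C4; on the right-hand side it sits on the same atom, now a ring carbon bonded to C7 and C6.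

Reaction energies are ranked with their signs, the more negative being the lower, and not ranked at 1.0 kcal/mol or less apart; right-hand side less left-hand side, taken between the separate, relaxed molecules of the two sides: that is either member's reaction energy; the same structures, those optimised in the gas phase, are used in both media; what is compared throughout is the electronic reaction energy at B3LYP-D3(BJ)/def2-SVP. The formyl member's reaction energy in the gas phase amounts to -42.9 kcal/mol, the methyl member's to -44.3 kcal/mol, so that the methyl member lies 1.4 kcal/mol lower. The formyl member has a reaction energy of -38.3 kcal/mol in a conductor-like polarizable continuum model of acetonitrile, the methyl member one of -40.0 kcal/mol; the methyl member's reaction energy is the lower of the two, by 1.7 kcal/mol. Run the methyl member's reaction forwards and the formyl member's backwards, on paper: the energy of that exchange is the methyl member's reaction energy less the formyl member's. From the gas phase to the conductor-like model of acetonitrile, +4.6 kcal/mol is the shift of the formyl member's reaction energy and +4.3 kcal/mol that of the methyl member's: the difference goes from -1.4 kcal/mol to -1.7 kcal/mol, a change of 0.3 kcal/mol. From 303 reactions of this class 288 pairs were formed and counted: the median sizes are 5.5 kcal/mol for the shift of a reaction energy and 0.8 kcal/mol for the change of a difference; in eight pairs out of ten the change stays at 1.6 kcal/mol or less; for the 200 pairs that can be ranked in the gas phase, the ranking in the conductor-like model of acetonitrile is the same in 165, reversed in 3 and too close to call in 32; this pair is one of the pairs counted for the class. If a pair is a new one of this class, estimate the difference in the conductor-like model of acetonitrile by the one in the gas phase; eight times out of ten the two lie within 1.6 kcal/mol; the lower member stays the lower in 165 of 200 pairs that can be ranked; for a single reaction energy the median shift is 5.5 kcal/mol: at least twice a difference's 0.8 kcal/mol; the accuracy of the continuum model is not what these counts test. In this pair the difference changes by 0.3 kcal/mol, within the rule's 1.6 kcal/mol; and the methyl member keeps the lower reaction energy from the gas phase to the conductor-like model of acetonitrile.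

How often such an estimate holds was counted on some computed cases of the class; for further cases it may hold less often.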